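The step under discussion is `[Pd:4](<-[P:3](C)(C)c1ccccc1)([Cl:2])[C@@H:6](C(OC)=O)[CH2:1]c1cc([N+](=O)[O-])c2c(c1)C(C(=O)N2)=O>>[PdH:4]<-1(<-[CH:1](c2cc(c3NC(C(c3c2)=O)=O)[N+]([O-])=O)=[CH:6]1C(OC)=O)([Cl:2])<-[P:3](c1ccccc1)(C)C`. At the far end of the drawing lies a five-membered ring holding an amide nitrogen and a neighbouring pair of carbonyl groups, fused to a benzene ring. That benzene ring bears a nitro group beside the carbon carrying the nitrogen, and it links to C1 at the position across the ring from that carbon. C1 carries H1 and is bonded to C6, which bears a methyl ester and is bonded in turn to Pd4. What happens here is the loss of a beta hydrogen from a palladium alkyl to the metal. At the start Pd4 bears dimethylphenylphosphine and chloride. The neural network potential OrbMol v2 provided coordinates and energies. As drawn, Pd4-H1 forms, and C1-H1 breaks; C1 joins Pd4 as part of the bound alkene. It is not drawn, but at the start H1 and C1 are already held by Pd4, an agostic contact.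

The forecaster, who saw the structures, the kind of step and a remark on the starting form, and no number, judged the start a strained, electron-poor species, with the two strong donors C6 and P3 competing across the metal. It reasoned that the C1-H1 bond, held opposite chloride, was already stretched, leaving only a short slide of H1 onto Pd4 and a rotation of C1 and C6 into a side-on alkene. Chloride, it argued, would welcome the strongly held hydride forming across from it, while the ester made C6 a stabilised, less firmly held alkyl. The nitro-bearing ring and the dione, in its view, drew density from C1, weakening the donation of the C1-H1 bond but making the emerging alkene a good acceptor of back-donation, and the compact phosphine offered little resistance while supporting the hydride. It therefore anticipated a small barrier, the agostic contact having prepaid most of the cost. It took the end to lie level with the start or slightly uphill, the agostic hold and the metal-carbon bond being traded for a metal-hydride bond and a held alkene. It placed the saddle point late, with Pd4-H1 almost at full hydride length and C1-H1 substantially stretched.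

OrbMol v2 aims to copy ωB97M-V/def2-TZVPD, and a small network trained at this level on similar steps corrected the electronic energies. The energies open the comparison with the forecast. Gas-phase electronic energy is meant, counted from the first minimum. The calculation locates a saddle point 1.8 kcal/mol above the start. One starting conformer stands behind the barrier. The guess for the barrier, 5.0 kcal/mol, lay 3.2 kcal/mol too high. The step ends 3.9 kcal/mol below its start, and for end minus start the forecast was 3.0 kcal/mol, 6.9 kcal/mol too high. One barrier of the step, forward or back, lies near the method's error. Electronic energies hold no zero-point energy, and a hydrogen moves in this step.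

The moving hydrogen supplies the test of the forecast's geometry. At the start C1-H1 is 1.23 Å, at the saddle point 1.66 Å, and for C1-H1 at the transition state the guess was 1.45 Å, 0.21 Å too short. Pd4-H1 runs from 1.56 Å at the saddle point to 1.53 Å at the end, and the guess for Pd4-H1 at the saddle point, 1.60 Å, came out 0.04 Å too long. The remaining contacts complete the account of the saddle point. Pd4-C1 is 2.25 Å at the start and 2.24 Å at the saddle point, and at the start Pd4-C6 is 2.05 Å, at the saddle point 2.15 Å, at the end 2.30 Å. C6-C1 measures 1.41 Å in the transition structure, against 1.47 Å at the start and 1.36 Å at the end. Pd4-Cl2 passes from 2.31 Å at the start to 2.35 Å in the transition structure and to 2.40 Å at the end, and at the transition state Pd4-P3 reads 2.28 Å; it is 2.32 Å at the start and 2.25 Å at the end. The angle C6-Pd4-Cl2 reads 97° at the saddle, against 100° at the start and 90° at the end. At the start C6 stands across Pd4 from P3, at the end the former H1 from Cl2; rearranged forms were not examined. The bound alkene ends with its two groups on opposite sides of the double bond.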